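The reaction as drawn is `N[C:8](/[N:5]=[CH:6]/O)=[C:2](N)N>>N[C:8]1=[N:5][CH:6](O)[C:2]1(N)N`. The steps classed with this one are steps that start from one molecule, taken from a public data set and computed anew; they share one pattern of bonds with it: a carbon-carbon bond forms, a carbon-nitrogen single bond becomes a double bond, a carbon-carbon double bond becomes a single bond and a carbon-nitrogen double bond becomes a single bond. In the steps of one class the same bonds change and the same ones share an atom; the members have at most 10 non-hydrogen atoms.

The one bond that has to be made is C2-C6, and no bond has to be broken outright; three others change their order. C8-C2 drops to a single bond, C8-N5 rises to a double bond, and C6-N5 drops to a single bond. The reactant is an open chain of four heavy atoms in the order C2, C8, N5, C6, with a double bond at each end of the chain and a single bond between C8 and N5 at its centre. C2 carries two amino groups and C8 carries one amino group. N5 carries no hydrogen. C6 carries a hydroxyl group and one hydrogen. At the saddle point the reacting atoms form a ring of four atoms. The product is a four-membered ring closed by the new C2-C6 bond, with its one double bond between C8 and N5. In it C2 is a saturated carbon bearing two amino groups, C6 is a saturated carbon bearing the hydroxyl group and a hydrogen, and C8 bears its amino group beside the double bond.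

In this class one molecule passes through the saddle point; level, geometries and harmonic frequencies: B3LYP-D3(BJ)/def2-SVP, gas phase; both barriers count from the minimum at the reactant end of the path. At absolute zero the vibrations still hold energy, the zero-point energy; its change up to the saddle point corrects the electronic barrier. In electronic energy the barrier is 30.1 kcal/mol, with zero-point energy 29.3 kcal/mol: this step's correction comes to -0.8 kcal/mol. Four in five of 190 counted steps of the class show a correction from -1.7 kcal/mol to -0.4 kcal/mol, median -0.9 kcal/mol; this step's correction lies inside that range. On a further step of the class take 0.9 kcal/mol off the electronic barrier and keep a margin of 0.8 kcal/mol: that held in at least four of five counted steps. What the median correction gives here, 29.2 kcal/mol, misses the computed 29.3 kcal/mol by 0.1 kcal/mol: inside the margin.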